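`FC(F)(F)/[CH:8]=[CH:1]/[CH:4]=[CH2:5].C1CC1[CH:2]=[O:9]`

Two bonds have to be made in this reaction: C8-C2 and C5-O9. C8-C2 joins one end of a four-carbon diene chain to the carbonyl carbon of an aldehyde, and C5-O9 joins the other end of that chain to the carbonyl oxygen. Four bonds already present change as well: C8-C1 drops to a single bond, C4-C5 drops to a single bond and C2-O9 drops to a single bond, while C1-C4 rises to a double bond. No atom leaves, and the product holds every atom of both reactants. The product ring consists of C8, C1, C4, C5, O9 and C2, six atoms in all, and C1-C4 is its one double bond. At the transition state the reacting atoms form a ring of six atoms. Written out for the trifluoromethyl member, the reaction is `FC(F)(F)/[CH:8]=[CH:1]/[CH:4]=[CH2:5].C1CC1[CH:2]=[O:9]>>FC(F)(F)[C@@H:8]1[CH:1]=[CH:4][CH2:5][O:9][C@@H:2]1C1CC1`.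

The aldehyde `[O:9]=[CH:2]C1CC1` is the same in all eight members, with a three-membered carbon ring on C2 that keeps its bonds as drawn. In the diene, C5 carries two hydrogens in every member, and C1 and C4 carry one hydrogen each. What varies is the group on C8. This position is itself a reacting atom: the group sits directly on a carbon that takes one of the two new bonds. Sorted by the atom bound to C8, the eight members fall into four sets. In the trifluoromethyl, cyano and methyl members that atom is carbon, as in `[CH2:5]=[CH:4]/[CH:1]=[CH:8]/C(F)(F)F`, `[CH2:5]=[CH:4]/[CH:1]=[CH:8]/C#N` and `[CH2:5]=[CH:4]/[CH:1]=[CH:8]/C`. This attached carbon bears three fluorines in the trifluoromethyl group, a triple bond to nitrogen in the cyano group and three hydrogens in the methyl group. In the bromo, fluoro and chloro members the atom is a halogen, as in `[CH2:5]=[CH:4]/[CH:1]=[CH:8]/Br`, `[CH2:5]=[CH:4]/[CH:1]=[CH:8]/F` and `[CH2:5]=[CH:4]/[CH:1]=[CH:8]/Cl`, and that halogen has no further bond. In the nitro member, `[CH2:5]=[CH:4]/[CH:1]=[CH:8]/[N+](=O)[O-]`, the atom is a nitrogen that also bears two oxygens. In the hydrogen member, `[CH2:8]=[CH:1][CH:4]=[CH2:5]`, C8 is a methylene end, like C5. The products differ accordingly. Seven of them carry two stereocentres as drawn, at C8 and C2, with the group on the ring carbon next to C2. The hydrogen product `[CH:4]1=[CH:1][CH2:8][C@@H:2](C2CC2)[O:9][CH2:5]1` carries one stereocentre, at C2.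

How high is the barrier for each member? Which other quantities change from member to member, and do they go along with that barrier?

Barriers are counted from the separated molecules; unless something else is named they are given in electronic energy, in the gas phase, at ωB97M-V/def2-TZVP//B3LYP-D3(BJ)/def2-SVP. Begin with hydrogen and fluoro on C8: the barrier in electronic energy above the separated molecules at ωB97M-V/def2-TZVP//B3LYP-D3(BJ)/def2-SVP in the gas phase for the hydrogen member, 29.0 kcal/mol, and that for the fluoro member, 29.4 kcal/mol, are about the same. Methyl and bromo come next: the barrier in electronic energy above the separated molecules at ωB97M-V/def2-TZVP//B3LYP-D3(BJ)/def2-SVP in the gas phase for the bromo member, 27.1 kcal/mol, is lower than that for the methyl member, 28.3 kcal/mol. Of the two remaining carbon-bound groups, the barrier in electronic energy above the separated molecules at ωB97M-V/def2-TZVP//B3LYP-D3(BJ)/def2-SVP in the gas phase for the trifluoromethyl member, 27.6 kcal/mol, and that for the cyano member, 27.5 kcal/mol, are about the same. With chlorine on C8 the calculation arrives at a 27.5 kcal/mol barrier in electronic energy above the separated molecules at ωB97M-V/def2-TZVP//B3LYP-D3(BJ)/def2-SVP in the gas phase for the chloro member. The lowest barrier in electronic energy above the separated molecules at ωB97M-V/def2-TZVP//B3LYP-D3(BJ)/def2-SVP in the gas phase in the series is 25.5 kcal/mol, for the nitro member. The eight values cover a range of 3.9 kcal/mol between the lowest and the highest value of the barrier in electronic energy above the separated molecules at ωB97M-V/def2-TZVP//B3LYP-D3(BJ)/def2-SVP in the gas phase in the series.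

Does the reaction energy change from member to member along with the barrier? Taking the carbon-bound set in turn, the calculation yields a reaction energy for the trifluoromethyl member of -24.1 kcal/mol in electronic energy between the separate, relaxed molecules of the two sides at ωB97M-V/def2-TZVP//B3LYP-D3(BJ)/def2-SVP in the gas phase. With the cyano group comes a reaction energy for the cyano member of -21.5 kcal/mol in electronic energy between the separate, relaxed molecules of the two sides at ωB97M-V/def2-TZVP//B3LYP-D3(BJ)/def2-SVP in the gas phase. The methyl group on C8 brings a reaction energy for the methyl member of -22.2 kcal/mol in electronic energy between the separate, relaxed molecules of the two sides at ωB97M-V/def2-TZVP//B3LYP-D3(BJ)/def2-SVP in the gas phase. Among the halogens, bromine on C8 gives a reaction energy for the bromo member of -25.3 kcal/mol in electronic energy between the separate, relaxed molecules of the two sides at ωB97M-V/def2-TZVP//B3LYP-D3(BJ)/def2-SVP in the gas phase. Fluorine stands at a reaction energy for the fluoro member of -24.4 kcal/mol in electronic energy between the separate, relaxed molecules of the two sides at ωB97M-V/def2-TZVP//B3LYP-D3(BJ)/def2-SVP in the gas phase. Chlorine gives a reaction energy for the chloro member of -23.9 kcal/mol in electronic energy between the separate, relaxed molecules of the two sides at ωB97M-V/def2-TZVP//B3LYP-D3(BJ)/def2-SVP in the gas phase. The nitro group brings a reaction energy for the nitro member of -24.2 kcal/mol in electronic energy between the separate, relaxed molecules of the two sides at ωB97M-V/def2-TZVP//B3LYP-D3(BJ)/def2-SVP in the gas phase. Hydrogen on C8 gives a reaction energy for the hydrogen member of -24.1 kcal/mol in electronic energy between the separate, relaxed molecules of the two sides at ωB97M-V/def2-TZVP//B3LYP-D3(BJ)/def2-SVP in the gas phase.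

The next quantity sits on the atom that carries the group. Bond orders are Wiberg bond orders in the IAO basis and charges are IAO charges, at B3LYP-D3(BJ)/def2-SVP. The carbon-bound set shows C8 with a charge of -0.23 e at the transition state of the trifluoromethyl member, C8 with a charge of -0.23 e at the transition state of the cyano member and C8 with a charge of -0.13 e at the transition state of the methyl member. The halogen set has C8 with a charge of -0.22 e at the transition state of the bromo member, C8 with a charge of 0.13 e at the transition state of the fluoro member and C8 with a charge of -0.16 e at the transition state of the chloro member. The two remaining members have C8 with a charge of -0.14 e at the transition state of the nitro member and C8 with a charge of -0.29 e at the transition state of the hydrogen member. Does the charge on C8 at the transition state go along with the barrier here?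

Among the eight members, in eight of the fifteen pairs that differ in both, the lower barrier in electronic energy above the separated molecules at ωB97M-V/def2-TZVP//B3LYP-D3(BJ)/def2-SVP in the gas phase goes with the more positive charge on C8 at the transition state, in the other seven with the more negative: the two do not go one way together; in two further pairs the barrier differs though that charge does not.

Now the progress of the two new bonds, and how evenly they build up. The transition state is central in all eight members. In numbers, on average the two forming bonds stand at 44% of their change in bond order at the transition state of the cyano member, and on average the two forming bonds stand at 43% of their change in bond order at the transition state of the nitro member. For the evenness, the carbon-bound set stands at a synchronicity of 1.00 at the transition state of the trifluoromethyl member, a synchronicity of 0.93 at the transition state of the cyano member and a synchronicity of 0.93 at the transition state of the methyl member. The halogen set shows a synchronicity of 0.96 at the transition state of the bromo member, a synchronicity of 0.93 at the transition state of the fluoro member and a synchronicity of 0.95 at the transition state of the chloro member. The two remaining members have a synchronicity of 0.93 at the transition state of the nitro member and a synchronicity of 0.90 at the transition state of the hydrogen member. In the trifluoromethyl member, which of C5-O9 and C8-C2 has come further? C5-O9 and C8-C2 are about equally far along at the transition state of the trifluoromethyl member.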